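`C=CC[N+:6](=[CH2:5])[O-:9].CC(C)O[CH:2]=[CH2:8]`

The ring I have to watch holds five atoms: C5, N6, O9, C2 and C8. I write the step down as drawn: `C=CC[N+:6](=[CH2:5])[O-:9].CC(C)O[CH:2]=[CH2:8]>>C=CC[N:6]1[CH2:5][CH2:8][C@H:2](OC(C)C)[O:9]1`

As drawn, from left to right, this step is a 1,3-dipolar cycloaddition of a nitrone to an alkene.

I take the left partner, `C=CC[N+:6](=[CH2:5])[O-:9]`. N6 carries a formal plus charge and O9 a formal minus charge. N6 is double-bonded to C5, a methylene end. N6 also holds O9 by a single bond and carries the allyl group. That group keeps its double bond on both sides of the arrow, so I set it aside.

Now the right partner, `[CH2:8]=[CH:2]OC(C)C`. C2 and C8 share the double bond. C2 carries the isopropoxy group, and C8 is a methylene end.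

The product as drawn is `C=CC[N:6]1[CH2:5][CH2:8][C@H:2](OC(C)C)[O:9]1`. Two bonds form: C5-C8 and O9-C2. C5 joins C8 and O9 joins C2, so a ring closes through N6. Going round it I read N6, C5, C8, C2, O9, then back to N6. C5-N6 drops to a single bond. C8-C2 drops to a single bond. N6 and O9 carry no formal charge in the product. The transition state I follow is exo, with the isopropoxy group as the reference group.

That settles the drawing. Next I fix the terms I work in: here the level is B3LYP-D3(BJ)/def2-SVP in the gas phase, energies are told in electronic energy and a barrier is measured from the complex of the two partners, save where something else is named. The bond orders are of Wiberg's kind, in the IAO basis. The path has a single stage.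

I look at C5 and C8, and at O9 and C2: the point at 26% of the stretch of the path in which the bonds change has an electronic energy at B3LYP-D3(BJ)/def2-SVP in the gas phase of 9.8 kcal/mol above the complex of the two partners, with 2.36 Å for C5-C8 (bond order 0.21), 2.41 Å for O9-C2 (0.14).

Where does the transition state lie? The transition state is reached at 40% of the stretch of the path in which the bonds change.

How far have the two forming bonds come there? The two forming bonds have made 33% of their change in bond order at the transition state, on average: by that measure (under 40% early, over 60% late) it is early; where it lies on the way, in per cent of the stretch, is another measure.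

How high is the transition state? The climb comes out as an 11.8 kcal/mol barrier in electronic energy above the complex of the two partners at B3LYP-D3(BJ)/def2-SVP in the gas phase. Right beside it I set a 15.6 kcal/mol barrier in electronic energy above the complex of the two partners at ωB97M-V/def2-TZVP//B3LYP-D3(BJ)/def2-SVP in the gas phase.

I go back to the same four atoms, C5 and C8, O9 and C2: the point at 97% of the stretch of the path in which the bonds change has an electronic energy at B3LYP-D3(BJ)/def2-SVP in the gas phase of 22.5 kcal/mol below the complex of the two partners, with 1.55 Å for C5-C8 (bond order 0.98), 1.56 Å for O9-C2 (0.83).

At 97% of that stretch the path is not yet at its end: the energy there lies 5.7 kcal/mol above the minimum at the product end of the path. The calculation gives a reaction energy that comes to -28.2 kcal/mol in electronic energy between the minima at the two ends of the path at B3LYP-D3(BJ)/def2-SVP in the gas phase.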